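Which groups sit on and next to the reacting atoms of `CC(C)[C:1]([C:9](C)=[O:6])=[C:3]=[O:7].FC(F)(F)[CH:4]=[O:10]>>CC(C)[C:1]1=[C:9](C)[O:6][C@@H:4](C(F)(F)F)[O:10][C:3]1=[O:7]`? In the oxoketene `C[C:9](=[O:6])[C:1](=[C:3]=[O:7])C(C)C`, C1 carries an isopropyl group and is joined by a double bond to C3, the ketene carbon. C3 bears no group of its own: its second double bond goes to O7. C1 also carries C9, the carbon of an acetyl group, which bears a methyl group and a double bond to O6. In the aldehyde `[O:10]=[CH:4]C(F)(F)F`, C4 bears one hydrogen and a trifluoromethyl group, and a double bond joins it to O10. The step drawn here, read from left to right, is a [4+2] cycloaddition of an alpha-oxoketene with a carbonyl compound to a 1,3-dioxin-4-one.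

Which bonds are new? Two bonds form, and each ends on an oxygen. O6-C4 joins the acetyl oxygen to the aldehyde carbon. C3-O10 joins the ketene carbon to the aldehyde oxygen.

Which drawn bonds of the two molecules change? C4-O10 drops to a single bond. O6-C9 drops to a single bond, and so does C1-C3. C9-C1 rises to a double bond. No bond breaks as drawn, and the isopropyl, methyl and trifluoromethyl groups stay on the atoms that carried them.

What is new in the product `C[C:9]1=[C:1](C(C)C)[C:3](=[O:7])[O:10][C@H:4](C(F)(F)F)[O:6]1`? It holds a six-membered ring of C1, C9, O6, C4, O10 and C3, with two oxygens in the ring and O7 outside it on C3. C4 now bears both ring oxygens beside its hydrogen and its trifluoromethyl group, and it is drawn with one configuration.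

Electronic energies in the gas phase, barriers from the complex of the two partners; both levels on geometries from B3LYP-D3(BJ)/def2-SVP. At B3LYP-D3(BJ)/def2-SVP the saddle point lies 0.7 kcal/mol below the separated molecules and above the complex to which they first bind, 6.1 kcal/mol below them: the barriers here count from that complex. The depth of the complex is no sharp number here: in a double-zeta basis close partners borrow each other's basis functions, and that lowers both the complex and the transition state by a few kcal/mol against the separated molecules.

The barrier of this step: 5.4 kcal/mol at B3LYP-D3(BJ)/def2-SVP; 8.7 kcal/mol at ωB97M-V/def2-TZVP; the move, +3.3 kcal/mol. The class's own record, 248 steps computed alike: a median move of +3.2 kcal/mol, eight of ten from +2.1 kcal/mol to +3.8 kcal/mol: this step lies inside that span. What to allow for on a next step of this class computed alike: 1.1 kcal/mol around the barrier at B3LYP-D3(BJ)/def2-SVP with the class's median added, as in eight of ten or more of these steps. For this step too the sum came within the allowance: 8.6 kcal/mol, 0.1 kcal/mol from its barrier at ωB97M-V/def2-TZVP; with nothing added the two barriers lie 3.3 kcal/mol apart; this step is one of the 248 steps counted.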